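`[CH2:1]=[CH:7][CH:4]=[CH2:3].CC(C)[CH:2]=[O:6]`

Two bonds have to be made: C1-C2 and C3-O6. C1-C2 forms between an end carbon of the diene and the carbonyl carbon of the aldehyde. C3-O6 forms between the other end carbon of the diene and the carbonyl oxygen. Four further bonds change their order as drawn. C2-O6 drops to a single bond. C1-C7 drops to a single bond, and C4-C3 does the same. C7-C4 rises to a double bond. Nothing in this list breaks outright.

Which atoms are these? The partners are the diene `C=CC=C` and the aldehyde `CC(C)C=O`. With labels the diene reads `[CH2:1]=[CH:7][CH:4]=[CH2:3]`: C1 and C3 are its two methylene ends, C7 and C4 its two inner carbons. The aldehyde reads `CC(C)[CH:2]=[O:6]`: C2 carries the isopropyl group, a hydrogen and the double bond to O6. None of the bonds within the isopropyl group changes.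

What do these changes build? The whole reaction, with labels, is `[CH2:1]=[CH:7][CH:4]=[CH2:3].CC(C)[CH:2]=[O:6]>>CC(C)[C@H:2]1[CH2:1][CH:7]=[CH:4][CH2:3][O:6]1`. Going round the product from C2, the ring passes through C1, C7, C4, C3 and O6 and returns to C2. That is a ring of six atoms, with one oxygen in it and one carbon-carbon double bond, C7-C4. C2 now bears C1, O6, a hydrogen and the isopropyl group, and it is drawn as a stereocentre.

Is there a fork at all? The atoms that pair up are the same on both routes, and both routes lead to the same drawn product. The fork lies in the name of the transition state: one path goes by endo, the other by exo. On each of them the reacting atoms form a ring of six atoms. Three things stay open. Where between the two sides does each transition state stand? How high is each barrier? Does either path stand apart from the other?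

Take the position on the path. To speak of how far a bond has come, a measure is needed, and by bond order is meant the Wiberg bond order in the IAO basis, by charge the IAO charge, at B3LYP-D3(BJ)/def2-SVP. For the place of the saddle points between the two sides, the transition state is central in both paths.

Now the heights. Both paths begin from the same two molecules, the diene and the aldehyde. Energies are given in electronic energy at ωB97M-V/def2-TZVP//B3LYP-D3(BJ)/def2-SVP in the gas phase, unless something else is named, and a barrier is counted from the separated molecules. Setting the two transition states side by side, from the exo path to the endo path the barrier in electronic energy above the separated molecules at ωB97M-V/def2-TZVP//B3LYP-D3(BJ)/def2-SVP in the gas phase goes down by 1.3 kcal/mol, from 27.9 kcal/mol to 26.6 kcal/mol.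

Does that gap single out a path? The endo path is favoured over the exo path, of the paths computed.

What do the two transition states look like in their bonds and atoms? The structures point to four atoms, the two pairs that meet, and to the two new bonds between them. How far have C1-C2 and C3-O6 come on each path, and what charge do C1, C3, C2 and O6 carry? The two paths are about the same in the share of its change in bond order that C1-C2 has made, the share of its change in bond order that C3-O6 has made, the charge on C1, the charge on C3, the charge on C2 and the charge on O6, all at the transition state.

Do the paths part at the product end? Both arrive at the same drawn ring, `CC(C)[C@H]1CC=CCO1`. The reaction energy in electronic energy between the separate, relaxed molecules of the two sides at ωB97M-V/def2-TZVP//B3LYP-D3(BJ)/def2-SVP in the gas phase on the exo path, -26.7 kcal/mol, and that on the endo path, -26.7 kcal/mol, are about the same.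

One reading remains: what do the same two transition states give with the method that optimised them? The barrier in electronic energy above the separated molecules at B3LYP-D3(BJ)/def2-SVP in the gas phase on the exo path, 22.8 kcal/mol, is higher than that on the endo path, 21.7 kcal/mol.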